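`Br[C:7]([CH:6]=[CH2:2])=[CH2:4].Fc1cc(F)cc(C[CH:1]=[O:5])c1`

Bromine sits on C7 of the diene `Br[C:7]([CH:6]=[CH2:2])=[CH2:4]`. The aldehyde `Fc1cc(F)cc(C[CH:1]=[O:5])c1` carries a methylene on its carbonyl carbon C1, and that methylene bears a 3,5-difluorophenyl ring. In the other aldehyde, `c1ccc(CC[CH:1]=[O:5])cc1`, a second methylene stands between the first one and a plain phenyl ring. Neither ring sits on a reacting atom. Each member has a methylene next to C1, and the change lies beyond it.

Which bonds must change? Two bonds form: C2-C1 and C4-O5. C1-O5 drops to a single bond, C2-C6 and C7-C4 drop to single bonds, and C6-C7 rises to a double bond. The product of the 3,5-difluorophenyl member is `Fc1cc(F)cc(C[C@H]2CC=C(Br)CO2)c1`.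

What should the change in the chain do? The forecaster reasoned that the fluorinated ring would pull on C1 across its single methylene. That pull should make C1 a readier target for C2. The forecaster expected the phenyl ring of the benzyl member to have little influence on C1. It also reasoned that a ring on one methylene would reach the diene and gain contact with it. The forecaster expected both effects to point the same way, but it judged neither to be large. The forecaster concluded that the 3,5-difluorophenyl member should have the lower barrier, and it guessed a size for the gap.

What follows is electronic energy at ωB97M-V/def2-TZVP on geometries from B3LYP-D3(BJ)/def2-SVP in the gas phase, with each barrier counted from the separated molecules, wherever nothing else is named. On the direction of the effect, the blind forecast that the 3,5-difluorophenyl member would have the lower barrier holds: the barrier in electronic energy above the separated molecules at ωB97M-V/def2-TZVP//B3LYP-D3(BJ)/def2-SVP in the gas phase for the benzyl member, 28.2 kcal/mol, is higher than that for the 3,5-difluorophenyl member, 24.1 kcal/mol. The blind forecast of 1.5 kcal/mol for the gap by which the 3,5-difluorophenyl member would lie below the other, both barriers taken in electronic energy above the separated molecules at ωB97M-V/def2-TZVP//B3LYP-D3(BJ)/def2-SVP in the gas phase, came out 2.6 kcal/mol too small.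

Across the pair, the barrier in electronic energy above the separated molecules at ωB97M-V/def2-TZVP//B3LYP-D3(BJ)/def2-SVP in the gas phase of the 3,5-difluorophenyl member lies 4.1 kcal/mol below that of the benzyl member.

What do the two transition states look like? In each, the reacting atoms form a ring of six atoms, endo. Charges are IAO charges and bond orders are Wiberg bond orders in the IAO basis, at B3LYP-D3(BJ)/def2-SVP.

What of C2-C1, the new bond at C1? The 3,5-difluorophenyl member shows C2-C1 at 2.06 Å and C4-O5 at 2.03 Å at the transition state of the 3,5-difluorophenyl member, and the benzyl member shows C2-C1 at 2.08 Å and C4-O5 at 1.97 Å at the transition state of the benzyl member. Among the quantities at the saddle point, the two members are about the same in the C2-C1 distance, the charge on C2, the charge on C4, the charge on C1 and the charge on O5, all at the transition state.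

And C4-O5, the other new bond? C4-O5 at the transition state of the 3,5-difluorophenyl member, 2.03 Å, is longer than that bond at the transition state of the benzyl member, 1.97 Å. Along the path, the transition state is central in both members.

Where does the step end? The reaction energy in electronic energy between the separate, relaxed molecules of the two sides at ωB97M-V/def2-TZVP//B3LYP-D3(BJ)/def2-SVP in the gas phase for the benzyl member, -29.7 kcal/mol, and that for the 3,5-difluorophenyl member, -30.4 kcal/mol, are about the same.

Finally, the barrier in electronic energy above the separated molecules at B3LYP-D3(BJ)/def2-SVP in the gas phase for the benzyl member, 22.2 kcal/mol, is higher than that for the 3,5-difluorophenyl member, 17.1 kcal/mol.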